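One position on the ring is ours to change, the carbon that stands opposite the carbonyl carbon, and we try five groups there: tert-butyl, methyl, methoxy, trifluoromethyl and acetyl. Let us put the tert-butyl member on the board in full, beside one molecule of water: `CC(C)(C)c1cc[c:5](=[O:3])[nH:2]n1.[OH2:1]>>CC(C)(C)c1cc[c:5]([OH:3])[n:2]n1.[OH2:1]`. The other four ring compounds go up underneath it: `Cc1ccc(=O)[nH]n1` with the methyl group, `COc1ccc(=O)[nH]n1` with the methoxy group, `O=c1ccc(C(F)(F)F)n[nH]1` with the trifluoromethyl group and `CC(=O)c1ccc(=O)[nH]n1` with the acetyl group. The ring is six-membered and holds two adjacent nitrogens.

Now we trace what the arrows have to do, and this part is shared by all five. On the left, N2 carries H2, N2 is joined to C5, and C5 carries O3. The water brings O1 with H1 on it. H2-N2 breaks and H2-O1 forms. O1-H1 breaks and O3-H1 forms. So two bonds form and two break, and the water that leaves the scene holds H2 in the place of H1. The ring compound ends up with its hydrogen on oxygen, and its ring nitrogen N2 is left bare. C5-O3 drops to a single bond, drawn double on the left and single on the right.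

Where does the varied group stand relative to all this? We count along the ring. From the carbon that bears the group, three ring bonds lead to C5, whichever way round we go. Two ring bonds lead to N2, through the ring nitrogen that carries no label. The group is bonded to none of the reacting atoms in any member, and O3 lies one bond beyond the ring.

Let us sort the groups by what is drawn. In four of them the atom joined to the ring is a carbon, and in the methoxy group it is an oxygen. Among the four with carbon there, the tert-butyl and methyl groups contain carbon and hydrogen alone. The trifluoromethyl group has three fluorines on that carbon, and the acetyl group has a carbon-oxygen double bond on it.

So what is open? How high is the climb for each group, and do the groups we have just sorted stay side by side once energies stand next to them? The level is ωB97M-V/def2-TZVP//B3LYP-D3(BJ)/ma-def2-SVP (with p functions on hydrogen) in a conductor-like polarizable continuum model of water and the energies are given in electronic energy, unless something else is named; a barrier is counted from the separated molecules; the geometries were optimised in that medium too.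

We take the trifluoromethyl and acetyl members as a pair: the barrier in electronic energy above the separated molecules at ωB97M-V/def2-TZVP//B3LYP-D3(BJ)/ma-def2-SVP (with p functions on hydrogen) in a conductor-like polarizable continuum model of water for the trifluoromethyl member, 13.1 kcal/mol, and that for the acetyl member, 13.5 kcal/mol, are about the same. Beside them we write the methyl and methoxy members: the barrier in electronic energy above the separated molecules at ωB97M-V/def2-TZVP//B3LYP-D3(BJ)/ma-def2-SVP (with p functions on hydrogen) in a conductor-like polarizable continuum model of water for the methyl member, 14.0 kcal/mol, and that for the methoxy member, 13.8 kcal/mol, are about the same. The column continues with a barrier of 15.0 kcal/mol in electronic energy above the separated molecules at ωB97M-V/def2-TZVP//B3LYP-D3(BJ)/ma-def2-SVP (with p functions on hydrogen) in a conductor-like polarizable continuum model of water for the tert-butyl member. Underneath it we note a range of 1.9 kcal/mol between the lowest and the highest value of the barrier in electronic energy above the separated molecules at ωB97M-V/def2-TZVP//B3LYP-D3(BJ)/ma-def2-SVP (with p functions on hydrogen) in a conductor-like polarizable continuum model of water in the series.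

Which other quantity changes from member to member along with these barriers? We take one at a time, and the energy of the whole exchange comes up now, between the two sides of the arrow. For the two groups of carbon and hydrogen alone we write a reaction energy of 8.2 kcal/mol in electronic energy between the separate, relaxed molecules of the two sides at ωB97M-V/def2-TZVP//B3LYP-D3(BJ)/ma-def2-SVP (with p functions on hydrogen) in a conductor-like polarizable continuum model of water for the tert-butyl member and a reaction energy of 7.9 kcal/mol in electronic energy between the separate, relaxed molecules of the two sides at ωB97M-V/def2-TZVP//B3LYP-D3(BJ)/ma-def2-SVP (with p functions on hydrogen) in a conductor-like polarizable continuum model of water for the methyl member. The oxygen-bound group gets its own line, with a reaction energy of 7.2 kcal/mol in electronic energy between the separate, relaxed molecules of the two sides at ωB97M-V/def2-TZVP//B3LYP-D3(BJ)/ma-def2-SVP (with p functions on hydrogen) in a conductor-like polarizable continuum model of water for the methoxy member. The remaining pair brings a reaction energy of 7.1 kcal/mol in electronic energy between the separate, relaxed molecules of the two sides at ωB97M-V/def2-TZVP//B3LYP-D3(BJ)/ma-def2-SVP (with p functions on hydrogen) in a conductor-like polarizable continuum model of water for the trifluoromethyl member and a reaction energy of 7.6 kcal/mol in electronic energy between the separate, relaxed molecules of the two sides at ωB97M-V/def2-TZVP//B3LYP-D3(BJ)/ma-def2-SVP (with p functions on hydrogen) in a conductor-like polarizable continuum model of water for the acetyl member.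

Now we look at the saddle point itself. By bond order is meant the Wiberg bond order in the IAO basis, at B3LYP-D3(BJ)/ma-def2-SVP (with p functions on hydrogen). As for its place on the path, the transition state is central in all five members.

What has each of the four bonds done by then? We go through them one at a time. On the nitrogen side of the exchange we look at H2-O1: in rising order of the share of its change in bond order that H2-O1 has made at the transition state: the methoxy member, 47%, and the tert-butyl member, 47%, and the methyl member, 48%, about the same; the trifluoromethyl member, 64%, and the acetyl member, 65%, about the same. Its neighbour at the same hydrogen is H2-N2: in rising order of the share of its change in bond order that H2-N2 has made at the transition state: the methoxy member, 45%, and the tert-butyl member, 45%, and the methyl member, 46%, about the same; the acetyl member, 64%, and the trifluoromethyl member, 64%, about the same. On the carbonyl side we look at O3-H1: in rising order of the share of its change in bond order that O3-H1 has made at the transition state: the trifluoromethyl member, 39%, and the acetyl member, 41%, about the same; the methoxy member, 66%, and the methyl member, 67%, and the tert-butyl member, 68%, about the same. That leaves the bond that the water gives up, O1-H1: in rising order of the share of its change in bond order that O1-H1 has made at the transition state: the trifluoromethyl member, 39%, and the acetyl member, 40%, about the same; the methoxy member, 64%, and the methyl member, 64%, and the tert-butyl member, 65%, about the same.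

What single figure can stand for a member's four bonds? On average the four forming and breaking bonds stand at 57% of their change in bond order at the transition state of the tert-butyl member, and on average the four forming and breaking bonds stand at 56% of their change in bond order at the transition state of the methyl member. For the oxygen-bound group, on average the four forming and breaking bonds stand at 56% of their change in bond order at the transition state of the methoxy member. For the remaining pair, on average the four forming and breaking bonds stand at 52% of their change in bond order at the transition state of the trifluoromethyl member, and on average the four forming and breaking bonds stand at 53% of their change in bond order at the transition state of the acetyl member.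

How evenly do the bonds change within one member? On the board we add a synchronicity of 0.88 at the transition state of the tert-butyl member and a synchronicity of 0.89 at the transition state of the methyl member. Next to these come a synchronicity of 0.89 at the transition state of the methoxy member, a synchronicity of 0.84 at the transition state of the trifluoromethyl member and a synchronicity of 0.85 at the transition state of the acetyl member.

What is particular to single members? We compare bonds inside one structure now, pairing those that share a hydrogen. With the trifluoromethyl group on the ring, at the transition state of the trifluoromethyl member, H2-O1 and H2-N2 are about equally far along, and at the transition state of the trifluoromethyl member, O3-H1 and O1-H1 are about equally far along. Across the two hydrogens of that structure, H2-N2 is further along than O3-H1 at the transition state of the trifluoromethyl member. The acetyl group gets the same pairing: H2-O1 and H2-N2 are about equally far along at the transition state of the acetyl member, and O3-H1 and O1-H1 are about equally far along at the transition state of the acetyl member. Turning to the two bonds that form with the methyl group on the ring, at the transition state of the methyl member, O3-H1 is further along than H2-O1. With the methoxy group, O3-H1 is further along than H2-O1 at the transition state of the methoxy member. And with the tert-butyl group, at the transition state of the tert-butyl member, H2-O1 is less advanced than O3-H1.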